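`CC(C)/[N:6]=[C:1](\C)[N-:8][N+:7]#[C:5]c1ccc(Cl)cc1`

An isopropyl group on N6, a methyl group on C1 and a para-chlorophenyl group on C5 stand on the reacting atoms of `CC(C)/[N:6]=[C:1](\C)[N-:8][N+:7]#[C:5]c1ccc(Cl)cc1>>CC(C)[n:6]1[c:1](C)[n:8][n:7][c:5]1-c1ccc(Cl)cc1`. The step drawn here, read from left to right, is a ring closure of an N-imidoyl nitrile imine to a 4H-1,2,4-triazole. The reactant is a single molecule, neutral overall, built on an open chain of five atoms that runs N6, C1, N8, N7, C5. N6 is joined by a double bond to C1 and by a single bond to the central carbon of the isopropyl group, and it carries no formal charge. C1 bears the methyl group and is singly bonded to N8, which carries a formal negative charge. N8 is singly bonded to N7, which carries a formal positive charge and is joined to C5 by a triple bond. C5 has the para-chlorophenyl ring as its second neighbour. The chain ends, N6 and C5, are unbonded in the reactant. One bond forms in the step: C5-N6, which closes a five-membered ring of N6, C1, N8, N7 and C5. With the ring bonds drawn as localised, C1-N6 drops to a single bond, N8-C1 rises to a double bond, and the triple bond C5-N7 becomes a double bond. N6 now bears three single bonds, to C1, to C5 and to the isopropyl group, and C5 is bonded to N6, N7 and the para-chlorophenyl ring. Both formal charges are gone from the product. Counted from the reactant at its lowest located minimum: electronic energies, gas phase, geometries from B3LYP-D3(BJ)/def2-SVP throughout. 4.3 kcal/mol at B3LYP-D3(BJ)/def2-SVP, 3.7 kcal/mol at ωB97M-V/def2-TZVP: this step's barrier moves by -0.6 kcal/mol between the two. In its class the 65 steps computed alike have a median move of -1.1 kcal/mol; eight of ten are found in the span from -1.8 kcal/mol to -0.8 kcal/mol: this step lies over the upper end of that span. An estimate for a next step of the class computed alike: its barrier at B3LYP-D3(BJ)/def2-SVP and the class's median on top, 0.7 kcal/mol either way, for the barrier at ωB97M-V/def2-TZVP; eight of ten or more of the counted steps bear that out. If nothing is added, this step's barrier at B3LYP-D3(BJ)/def2-SVP is 0.6 kcal/mol off the one at ωB97M-V/def2-TZVP; adding the median gives 3.2 kcal/mol and leaves 0.5 kcal/mol: within the allowance; the allowance is the greater distance from the median to an end of the span, so a step past the end nearer the median may still lie within it. The 65 steps counted do not include this step.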